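`C[C-:4](C)/[NH+:3]=[N:9]/O.[CH4:7]`

Two methyl groups sit on C4, and C4 carries the formal negative charge of `C[C-:4](C)/[NH+:3]=[N:9]/O`. Next to it stands N3, with one hydrogen and the formal positive charge. N3 is double-bonded to N9, which bears a hydroxyl group. The other partner is methane, `C`, four plain carbon-hydrogen bonds and nothing else. With labels, the whole reaction is `C[C-:4](C)/[NH+:3]=[N:9]/O.[CH4:7]>>C[C:4](C)([NH:3][NH:9]O)[CH3:7]`.

Reading the labels across, methane is split over the two ends of this chain: its carbon C7 goes to C4 and its hydrogen H7 goes to N9. C4-C7 and N9-H7 form and C7-H7 breaks, all in the same step. C4 now holds three methyl groups, N3 and N9 each carry a hydrogen, and the hydroxyl group stays on N9.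

How high is the climb for that? And how far does the number differ from one level to another? A barrier quoted in a paper is always a barrier at some level, and this step has four to look at.

The saddle point and the minima on both sides were optimised at B3LYP-D3(BJ)/def2-SVP in the gas phase, and each other level here is a single point on those geometries. Unless something else is named, an energy here is an electronic energy at B3LYP-D3(BJ)/def2-SVP in the gas phase, and a barrier is counted from the separated molecules. For this step the calculation finds a barrier of 43.4 kcal/mol in electronic energy above the separated molecules at B3LYP-D3(BJ)/def2-SVP in the gas phase.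

The next level leaves the dispersion term off. On those same geometries the climb comes out as a barrier of 49.0 kcal/mol in electronic energy above the separated molecules at B3LYP/def2-SVP//B3LYP-D3(BJ)/def2-SVP in the gas phase. At B3LYP-D3(BJ)/def2-SVP, in electronic energy, the D3(BJ) dispersion term lowers the barrier, counted from the separated molecules, by 5.6 kcal/mol.

The remaining two levels each change both functional and basis set. What does the climb come to with the Minnesota-type one? The computed answer is a barrier of 44.1 kcal/mol in electronic energy above the separated molecules at M06-2X/def2-TZVP//B3LYP-D3(BJ)/def2-SVP in the gas phase. Going from B3LYP-D3(BJ)/def2-SVP to M06-2X/def2-TZVP//B3LYP-D3(BJ)/def2-SVP, in electronic energy in the gas phase, moves the barrier, counted from the separated molecules, by 0.6 kcal/mol, which counts as about the same.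

That leaves one more level to read, and on the same geometries the calculation arrives at a barrier of 43.3 kcal/mol in electronic energy above the separated molecules at ωB97M-V/def2-TZVP//B3LYP-D3(BJ)/def2-SVP in the gas phase. Going from B3LYP-D3(BJ)/def2-SVP to ωB97M-V/def2-TZVP//B3LYP-D3(BJ)/def2-SVP, in electronic energy in the gas phase, moves the barrier, counted from the separated molecules, by 0.1 kcal/mol, which counts as about the same.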